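The reactant `C[NH:7][C:4](=[O:6])[CH2:2][C:8]#N` is a secondary amide. Its nitrogen N7 carries a methyl group and one hydrogen and is bonded to the carbonyl carbon C4, which bears the oxygen O6. On the other side of C4 sits the methylene carbon C2, and C2 carries the cyano group through its carbon C8. The products are `[CH2:2]=[C:4]=[O:6]`, built from O6, C4 and C2, and `C[NH:7][C:8]#N`, in which N7 is joined to C8. Reading the two sides against each other, N7-C8 forms, C2-C8 breaks and N7-C4 breaks. The cyano group thus passes from the methylene carbon to the nitrogen, and the drawn single bond C2-C4 rises to a double bond. At the transition state the atoms N7, C4, C2 and C8 make up a four-membered ring, with O6 standing outside it.

From the structures alone, the forecaster reasoned that a closed-shell exchange within four centres has no helpful orbital route. It reasoned further that two strong bonds must be paid for and that the products should be poorer in stability than the amide, so the barrier was expected to be very high. For the sequence, the forecaster pictured N7 as the attacking atom and C8 as the atom attacked. The forecaster judged C2-C8 the weaker of the two breaking bonds, since C2 next to the carbonyl group could carry enolate-like charge supported by O6. The amide bond N7-C4 was expected to hang on to its partial double-bond character and to yield only afterwards. The forecaster concluded that the path would therefore run in two stages over a single saddle point. Because the products should lie above the reactant and the amide bond should go at the end, the transition state was expected to be late.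

Two conventions are needed for the walk along the path. For energies, unless something else is named, an energy here is an electronic energy at B3LYP-D3(BJ)/def2-SVP in the gas phase, and a barrier is counted from the minimum at the reactant end of the path. For the bonds, the bond orders are of Wiberg's kind, in the IAO basis. The place to look on the way up is the ring of N7, C4, C2 and C8, and within it the contact that closes the ring: 25% into the stretch of the path in which the bonds change, the electronic energy at B3LYP-D3(BJ)/def2-SVP in the gas phase stands at 62.1 kcal/mol above the minimum at the reactant end of the path; N7-C8 is 1.82 Å long (bond order 0.32), C2-C8 is 1.57 Å long (0.95), N7-C4 is 1.49 Å long (0.91). What is the height of the summit? The path's top gives an 87.6 kcal/mol barrier in electronic energy above the minimum at the reactant end of the path at B3LYP-D3(BJ)/def2-SVP in the gas phase, and a single-point energy on the same geometry gives an 89.9 kcal/mol barrier in electronic energy above the minimum at the reactant end of the path at ωB97M-V/def2-TZVP//B3LYP-D3(BJ)/def2-SVP in the gas phase. As to that height, the blind forecast of 60.0 kcal/mol for the barrier in electronic energy above the minimum at the reactant end of the path at B3LYP-D3(BJ)/def2-SVP in the gas phase lies 27.6 kcal/mol under the calculated value. Where along the bond changes does this top stand? The transition state comes at 51% of the stretch of the path in which the bonds change. The blind forecast that the transition state would be late does not hold: judged by how far the bond changes have come, the transition state is central. Beyond the summit the two bonds that hold the ketene fragment to the rest deserve attention, beside the new bond at the nitrogen: 74% into the stretch of the path in which the bonds change, the electronic energy at B3LYP-D3(BJ)/def2-SVP in the gas phase stands at 74.0 kcal/mol above the minimum at the reactant end of the path; N7-C8 is 1.38 Å long (bond order 1.06), C2-C8 is 2.36 Å long (0.08), N7-C4 is 1.90 Å long (0.35). Each of the three bonds has its own midpoint of change. N7-C8 is half changed at 38% of the stretch of the path in which the bonds change; C2-C8 is half changed at 47% of that stretch; N7-C4 is half changed at 52% of that stretch. On the sequence of the two breaking bonds, the blind forecast that C2-C8 would change before N7-C4 along the path stays open: the calculation does not settle it. Concerning the overall form of the path, the forecast that the path would run in two stages does not hold: the path runs in one stage.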